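Groups on the reacting atoms first, read from `C[N-:4][N+:6]#[C:2]c1ccccc1.Br[C:9]#[CH:3]>>C[n:4]1[n:6][c:2](-c2ccccc2)[c:9](Br)[cH:3]1`. The methyl group sits on N4, which is drawn with the negative charge. Next to it stands N6 with the positive charge, and N6 is joined by a triple bond to C2, which carries the phenyl ring. In the other partner, C9 carries the bromine, C3 carries a hydrogen, and a triple bond joins those two carbons.

Two bonds form: C2-C9 and N4-C3. The carbon with the phenyl ring gets joined to the carbon with the bromine, and the nitrogen with the methyl group gets joined to the carbon with the hydrogen. The product has a five-membered ring running N4, N6, C2, C9, C3, with phenyl on C2 and bromine on C9 as neighbours.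

The step drawn here, read from left to right, is a 1,3-dipolar cycloaddition of a nitrile imine to an alkyne.

The saddle point and the minima on both sides were optimised at B3LYP-D3(BJ)/def2-SVP, and every other level in these notes is a single point on those geometries. Open questions: how high is the barrier at each level, what does the reaction energy come to at each, and how far does each barrier lie from the value at the geometry's own level?

Convention for these notes: unless something else is named, an energy here is an electronic energy at B3LYP-D3(BJ)/def2-SVP in the gas phase and a barrier is counted from the complex of the two partners. The reference value is a barrier of 10.4 kcal/mol above the complex of the two partners, in electronic energy at B3LYP-D3(BJ)/def2-SVP in the gas phase. The first single point gives a barrier of 9.6 kcal/mol above the complex of the two partners, in electronic energy at B3LYP/6-31G(d)//B3LYP-D3(BJ)/def2-SVP in the gas phase. The second brings a barrier of 10.8 kcal/mol above the complex of the two partners, in electronic energy at B3LYP/def2-SVP//B3LYP-D3(BJ)/def2-SVP in the gas phase. The third comes out with a barrier of 10.1 kcal/mol above the complex of the two partners, in electronic energy at PBE0-D3(BJ)/def2-TZVP//B3LYP-D3(BJ)/def2-SVP in the gas phase.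

Now the reaction energies, in the same sequence. The reference here is a reaction energy that comes to -109.5 kcal/mol between the minima at the two ends of the path, in electronic energy at B3LYP-D3(BJ)/def2-SVP in the gas phase. The first single point gives a reaction energy that comes to -110.1 kcal/mol between the minima at the two ends of the path, in electronic energy at B3LYP/6-31G(d)//B3LYP-D3(BJ)/def2-SVP in the gas phase. The second brings a reaction energy that comes to -108.9 kcal/mol between the minima at the two ends of the path, in electronic energy at B3LYP/def2-SVP//B3LYP-D3(BJ)/def2-SVP in the gas phase. The third comes out with a reaction energy that comes to -115.1 kcal/mol between the minima at the two ends of the path, in electronic energy at PBE0-D3(BJ)/def2-TZVP//B3LYP-D3(BJ)/def2-SVP in the gas phase.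

Back to the barrier, for the shifts against the geometry's own level, taken in the same sequence. In electronic energy in the gas phase, the change from B3LYP-D3(BJ)/def2-SVP to B3LYP/6-31G(d)//B3LYP-D3(BJ)/def2-SVP moves the barrier, counted from the complex of the two partners, by 0.8 kcal/mol: the two values count as about the same. For the second single point, in electronic energy in the gas phase, the change from B3LYP-D3(BJ)/def2-SVP to B3LYP/def2-SVP//B3LYP-D3(BJ)/def2-SVP moves the barrier, counted from the complex of the two partners, by 0.4 kcal/mol: the two values count as about the same. And for the third, in electronic energy in the gas phase, the change from B3LYP-D3(BJ)/def2-SVP to PBE0-D3(BJ)/def2-TZVP//B3LYP-D3(BJ)/def2-SVP moves the barrier, counted from the complex of the two partners, by 0.3 kcal/mol: the two values count as about the same.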